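Question: in the reaction `Br[C:4]#[N+:7][O-:1].CC[C:3]#[C:6]C(=O)OC>>CC[c:3]1[o:1][n:7][c:4](Br)[c:6]1C(=O)OC`, which atoms carry the bond changes, and what barrier does the calculation give?

The bonds change in a ring of five reacting atoms at the saddle point: O1, N7, C4, C6 and C3. As drawn, from left to right, this step is a 1,3-dipolar cycloaddition of a nitrile oxide to an alkyne.

The nitrile oxide is `[O-:1][N+:7]#[C:4]Br`, and its reacting chain runs from O1 through N7 to C4. The drawing places a negative formal charge on O1 and a positive formal charge on N7, joins O1 to N7 by a single bond, and joins N7 to C4 by a triple bond. C4 bears a bromine atom, which stays on C4 through the step. The alkyne is `CC[C:3]#[C:6]C(=O)OC`, with C3 and C6 joined by a triple bond. C3 bears an ethyl group. C6 bears a methyl ester group, attached through its carbonyl carbon. The two ends of the alkyne differ, so two pairings of the ends can be drawn, and this reaction takes one of them: O1 meets the ethyl-bearing C3, and C4 meets the ester-bearing C6.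

Two bonds form: C4-C6 joins the two molecules at one end of the chain, and O1-C3 joins them at the other. No bond is drawn as breaking, and every atom of both reactants stands in the product. In a Kekulé drawing of the product, C4-N7 drops to a double bond, and C6-C3 drops to a double bond.

The product is `CCc1onc(Br)c1C(=O)OC`. What is new in it is a five-membered ring of one oxygen, one nitrogen and three carbons, with the formal charges gone and with bromine, the ester group and the ethyl group as its substituents.

B3LYP-D3(BJ)/def2-SVP for energies, geometries and harmonic frequencies alike, ideal gases at 298.15 K and 1 atm each; in this class two molecules meet at the saddle point, and barriers count from the separated molecules. From electronic to Gibbs free energy a barrier adds three changes: zero-point energy, thermal enthalpy, and entropy times minus the temperature. This reaction's barrier: 5.8 kcal/mol in electronic energy, 18.8 kcal/mol in free energy; the correction is +13.0 kcal/mol. Two molecules become one unit at the saddle point, so free motion turns into vibration: the entropy term alone comes to +13.3 kcal/mol. 118 reactions counted for the class: a median correction of +13.4 kcal/mol, four in five between +11.8 kcal/mol and +15.2 kcal/mol; here it lies inside that range. Adding 13.4 kcal/mol to the electronic barrier of each of these reactions gave the one in free energy to within 1.8 kcal/mol in at least four cases in five: the margin to keep. Here: 19.2 kcal/mol by the sum, 18.8 kcal/mol by the calculation: 0.4 kcal/mol apart, inside the margin.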